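Which bonds change in this step, and how high is its barrier?

Take the groups on the reacting atoms, with the reaction as drawn in front of you: `COC[C:8](c1ccco1)=[O+:9][BH-:5](C)C>>COC[C@@H:8](c1ccco1)[O:9][B:5](C)C`. The step drawn here, read from left to right, is a hydride shift from boron to carbon in the Lewis adduct of a borane and a carbonyl compound.

Start on the carbon side. In the reactant, C8 carries three partners: a methoxymethyl group, a furan ring and O9, to which it is drawn with a double bond. The methoxymethyl group is attached to C8 through its methylene carbon, and its ether oxygen bears a methyl group. The furan ring is attached to C8 through the ring carbon next to the ring oxygen. That furan is a five-membered ring of four carbons and one oxygen, and none of its bonds stands among those that change.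

Now go across O9 to the boron side. O9 is bonded to B5, and B5 has four bonds: to O9, to H5 and to two methyl groups. The formal charges sit on this link, plus on O9 and minus on B5.

Next, read across the arrow. H5 is the atom that changes its partner. The new bond H5-C8 forms, and B5-H5 breaks. C8-O9 drops to a single bond. B5-O9 is drawn as a single bond on both sides of the arrow.

In the product, C8 bears the former H5 and is a stereocentre, drawn with one defined configuration. B5 now bears O9 and its two methyl groups and carries no formal charge, and neither does O9.

Both barriers are electronic energies in the gas phase, counted from the reactant at its lowest located minimum, on geometries from B3LYP-D3(BJ)/def2-SVP.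

-0.1 kcal/mol: by so much this step's barrier moves from M06-2X/def2-TZVP, 11.3 kcal/mol, to ωB97M-V/def2-TZVP, 11.2 kcal/mol.

Among the 120 steps of its class computed alike the median move is 0.0 kcal/mol; between -0.3 kcal/mol and +0.4 kcal/mol lie eight of ten: this step lies inside that span.

The class's median move, 0.0 kcal/mol, is small: what counts on a next step of this class computed alike is the allowance: the barrier at M06-2X/def2-TZVP with the median added came within 0.4 kcal/mol of the barrier at ωB97M-V/def2-TZVP in eight of ten or more of these steps.

On this step itself 11.3 kcal/mol with the median added gives 11.3 kcal/mol, 0.1 kcal/mol from the 11.2 kcal/mol at ωB97M-V/def2-TZVP: within that allowance; without the median added the miss is 0.1 kcal/mol; this step is one of the 120 steps counted.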